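The bonds to make, and the double bonds to give up, stand in `[CH2:1]=[S+:9][O-:7].O=C/[CH:2]=[CH:5]/C(F)(F)F>>O=C[C@H:2]1[CH2:1][S:9][O:7][C@@H:5]1C(F)(F)F`: C1-C2 forms, O7-C5 forms, C1-S9 drops to a single bond, and C2-C5 drops to a single bond. The step drawn here, read from left to right, is a 1,3-dipolar cycloaddition of a sulfine (a thiocarbonyl oxide) to an alkene.

The sulfine `[CH2:1]=[S+:9][O-:7]` is a chain of three heavy atoms. C1 is a methylene end with two hydrogens, joined by a double bond to S9. As drawn, S9 carries the positive charge and a single bond to O7, and O7 carries the negative charge. The alkene partner `O=C/[CH:2]=[CH:5]/C(F)(F)F` is an unsaturated aldehyde. Its double bond runs between C2 and C5, each of which holds one hydrogen, and its two substituents stand trans across that bond. The aldehyde group is on C2 and the trifluoromethyl group is on C5.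

The two ends of the sulfine, C1 and O7, meet the two alkene carbons. The methylene carbon C1 joins C2, the carbon with the aldehyde group, and O7 joins C5, the carbon with the trifluoromethyl group. S9 stands between them, takes no new partner and keeps C1 and O7 as its neighbours. At the saddle point the reacting atoms form a ring of five atoms, and the shape there is endo, with the aldehyde's carbonyl group s-cis to the C2-C5 double bond.

The product `O=C[C@H:2]1[CH2:1][S:9][O:7][C@@H:5]1C(F)(F)F` is new in one thing: a saturated five-membered ring of C2, C1, S9, O7 and C5, with sulfur and oxygen side by side. The drawn charges on S9 and O7 are gone, and C2 and C5 keep their groups as two drawn stereocentres.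

On geometries from B3LYP-D3(BJ)/def2-SVP throughout: electronic energies in the gas phase, with barriers from the separated molecules. Between B3LYP/def2-SVP and B3LYP-D3(BJ)/def2-SVP this step's barrier moves by -8.3 kcal/mol: from 12.0 kcal/mol to 3.7 kcal/mol. Of its class 423 steps are computed alike: for them that move has a median of -10.3 kcal/mol, and eight of ten lie between -12.4 kcal/mol and -8.1 kcal/mol: this step lies inside that span. The barrier at B3LYP/def2-SVP with the class's median added came within 2.2 kcal/mol of the barrier at B3LYP-D3(BJ)/def2-SVP in eight of ten or more of these steps: allow for as much on a next step of the class. This step's own sum, 1.7 kcal/mol, misses its barrier at B3LYP-D3(BJ)/def2-SVP by 2.0 kcal/mol: within the allowance. Oxidised sulfur needs a larger basis than def2-SVP. On the same geometries the more reliable ωB97M-V/def2-TZVP gives this step a barrier of 15.4 kcal/mol.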